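`C[C:1](=O)[C@:6]1(C)[CH:7]=[CH:4][C:2](c2ccccn2)=[CH:9]1`

We have two bonds to watch on this board, C1-C6 and C1-C7, in `C[C:1](=O)[C@:6]1(C)[CH:7]=[CH:4][C:2](c2ccccn2)=[CH:9]1>>C[C:1](=O)[C@H:7]1[C:6](C)=[CH:9][C:2](c2ccccn2)=[CH:4]1`. Reading from left to right, C1-C6 breaks and C1-C7 forms. C1 is the carbonyl carbon of the acetyl group, and it moves between two neighbouring ring atoms. The step drawn here, read from left to right, is a [1,5]-sigmatropic shift of an acyl group around a cyclopentadiene ring. The ring as drawn has five members. It runs through C6, C7, C4, C2 and C9. C6 carries the methyl group, and C2 carries the pyridyl ring on both sides of the arrow. Around the ring, C7-C4 and C2-C9 each drop to a single bond, and C6-C9 and C4-C2 each rise to a double bond.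

Let us write down what is open. How high is the saddle point between these two structures? What number do we quote for it once we leave the bare electronic energy? From which zero do we count it? And where does the step end?

We need a convention for the energies. The level is ωB97M-V/def2-TZVP//B3LYP-D3(BJ)/def2-SVP in the gas phase and the energies are given in electronic energy, unless something else is named; a barrier is counted from the reactant at its lowest located minimum. On that footing, the calculation gives a 30.0 kcal/mol barrier in electronic energy above the reactant at its lowest located minimum at ωB97M-V/def2-TZVP//B3LYP-D3(BJ)/def2-SVP in the gas phase.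

Now we walk along the kinds of energy. Zero-point energy comes next, and with it we write a 28.6 kcal/mol barrier in electronic energy with zero-point energy above the reactant at its lowest located minimum at ωB97M-V/def2-TZVP//B3LYP-D3(BJ)/def2-SVP in the gas phase. Enthalpy takes the following line on the board, with a 28.6 kcal/mol barrier in enthalpy above the reactant at its lowest located minimum at ωB97M-V/def2-TZVP//B3LYP-D3(BJ)/def2-SVP in the gas phase.

The free energy of activation is the free energy of the saddle point minus that of the reactant, the quantity that rate theory connects to the rate constant.

For this kind of energy we write a 29.0 kcal/mol barrier in free energy (harmonic, 1 atm) above the reactant at its lowest located minimum at ωB97M-V/def2-TZVP//B3LYP-D3(BJ)/def2-SVP in the gas phase. Going from electronic energy to free energy (harmonic, 1 atm) at B3LYP-D3(BJ)/def2-SVP in the gas phase moves the barrier, counted from the reactant at its lowest located minimum, by 1.0 kcal/mol, which counts as about the same. The treatment of the low modes is the next line, with a 28.7 kcal/mol barrier in free energy (low modes after Grimme, 1 atm) above the reactant at its lowest located minimum at ωB97M-V/def2-TZVP//B3LYP-D3(BJ)/def2-SVP in the gas phase. Going from electronic energy to free energy (low modes after Grimme, 1 atm) at B3LYP-D3(BJ)/def2-SVP in the gas phase lowers the barrier, counted from the reactant at its lowest located minimum, by 1.2 kcal/mol. The standard state comes last, and here the board carries a 29.0 kcal/mol barrier in free energy (harmonic, 1 M) above the reactant at its lowest located minimum at ωB97M-V/def2-TZVP//B3LYP-D3(BJ)/def2-SVP in the gas phase. Beside it we put a 28.7 kcal/mol barrier in free energy (low modes after Grimme, 1 M) above the reactant at its lowest located minimum at ωB97M-V/def2-TZVP//B3LYP-D3(BJ)/def2-SVP in the gas phase.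

Where does each count begin? Every line so far starts from the reactant at its lowest located minimum. The path has a minimum of its own at the reactant end, and that is a second starting point. From there, the calculation reports a 25.8 kcal/mol barrier in electronic energy above the minimum at the reactant end of the path at ωB97M-V/def2-TZVP//B3LYP-D3(BJ)/def2-SVP in the gas phase.

Where does the step lead? The step has a reaction energy of -2.9 kcal/mol in electronic energy between the minima at the two ends of the path at ωB97M-V/def2-TZVP//B3LYP-D3(BJ)/def2-SVP in the gas phase. The step shows a reaction energy of -4.0 kcal/mol in electronic energy between the minima at the two ends of the path at B3LYP-D3(BJ)/def2-SVP in the gas phase.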